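`C=[C:8](O)[NH:4][CH:3](N)[NH2:1]`

Three bonds have to be made or broken here, C8-N1, N4-C8 and C3-N1, in this step: `C=[C:8](O)[NH:4][CH:3](N)[NH2:1]>>[H]/[N:4]=[CH:3]/N.C=[C:8](O)[NH2:1]`. The steps classed with this one are steps that start from one molecule, taken from a public data set and computed anew; they share one pattern of bonds with it: a carbon-nitrogen bond forms, two carbon-nitrogen bonds break and a carbon-nitrogen single bond becomes a double bond. Of a structure only the changing bonds, and which of them have an atom in common, decide on membership; 10 non-hydrogen atoms is the largest member's size.

The starting molecule is an open chain with N4 as its middle link, and N4 carries one hydrogen. On one side of N4 stands C8, a doubly bonded carbon that also carries a hydroxyl group and a methylene end. On the other side stands C3, a saturated carbon with one hydrogen and two amino groups. One of those amino groups is the labelled N1, which bears two hydrogens. N1 and C8 share no bond in the starting molecule; the chain links them through C3 and N4. In this step C8-N1 forms, N4-C8 breaks and C3-N1 breaks, so N1 changes partner from C3 to C8 and one molecule becomes two. C3-N4 rises to a double bond. At the saddle point C8, N4, C3 and N1 form a ring of four atoms. One product is formamidine, where C3 now bears a hydrogen and the unlabelled amino group, and N4 bears its hydrogen on the new double bond. In the other product, C8 now bears N1 as an amino group beside its hydroxyl group and methylene end.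

Both barriers count from the minimum at the reactant end of the path, at B3LYP-D3(BJ)/def2-SVP in the gas phase, with geometries and harmonic frequencies of that level; in this class one molecule passes through the saddle point. Vibrations keep half a quantum each even at absolute zero: the zero-point energy; its change on the way to the saddle point goes into the barrier. This step's barrier: 73.1 kcal/mol in electronic energy, 70.1 kcal/mol with zero-point energy; the correction is -3.0 kcal/mol. -2.5 kcal/mol is the median correction over 156 of the class's steps, and -3.6 kcal/mol to -1.6 kcal/mol holds four in five of them; the step told here lies inside that range. An estimate for a further step of the class: its electronic barrier with 2.5 kcal/mol taken off, give or take 1.1 kcal/mol; at least four counted steps in five bear that out. Applied here the rule yields 70.6 kcal/mol, the calculation 70.1 kcal/mol; that leaves 0.5 kcal/mol, which is inside the margin.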